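Frontier orbitals to start with, for the step `CN(C)C(=O)[C:3]#[N+:6][N-:2]C.C[N:9]=[CH2:4]>>CN(C)C(=O)[C:3]1=[N:6][N:2](C)[CH2:4][N:9]1C`: partner A is `C[N-:2][N+:6]#[C:3]C(=O)N(C)C`, which bears N2, C3 and N6, and partner B is `[CH2:4]=[N:9]C`, which bears C4 and N9. Partner A has the HOMO of partner A at -6.2 eV at B3LYP-D3(BJ)/def2-SVP and the LUMO of partner A at -0.9 eV at B3LYP-D3(BJ)/def2-SVP. Partner B has the HOMO of partner B at -6.9 eV at B3LYP-D3(BJ)/def2-SVP and the LUMO of partner B at -0.3 eV at B3LYP-D3(BJ)/def2-SVP. Which partner gives electrons to which? Pairing each HOMO with the opposite LUMO, the gap from the HOMO of partner A to the LUMO of partner B at B3LYP-D3(BJ)/def2-SVP, 5.9 eV, and the gap from the HOMO of partner B to the LUMO of partner A at B3LYP-D3(BJ)/def2-SVP, 6.0 eV, are about the same.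

The step drawn here, read from left to right, is a 1,3-dipolar cycloaddition of a nitrile imine to an imine.

Now the drawing. In partner A, C3 carries the dimethylamide group and is joined to N6, N6 is joined to N2, and N2 bears a methyl group. In partner B, N9 bears a methyl group and C4 is a methylene end. Two bonds form: C3-N9 and N2-C4. No bond is drawn as breaking. As drawn, N9-C4 drops to a single bond and C3-N6 goes from a triple to a double bond. The product ring has five atoms: C3, N6, N2, C4 and N9.

Open questions for my notes: how long are the new bonds at the saddle point, and has one come further than the other? Which way has charge moved there? What does it cost to bend each partner into shape? How high is the climb, and where does the step end?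

Geometry: the saddle point has a single imaginary frequency of 309i cm-1 and lengths of 2.16 Å for C3-N9 and 2.30 Å for N2-C4 at the transition state. The closed ring has a C3-N9 distance of 1.40 Å at the product end of the path and an N2-C4 distance of 1.46 Å.

For how far each bond has come, a note on conventions: charges are IAO charges and bond orders are Wiberg bond orders in the IAO basis, at B3LYP-D3(BJ)/def2-SVP. The bond order of C3-N9 at the transition state, 0.28, and that of N2-C4, 0.25, are about the same. C3-N9 has made 25% of its change in bond order at the transition state, and N2-C4 has made 23% of its change in bond order. C3-N9 and N2-C4 are about equally far along at the transition state, with a synchronicity of 0.96 at the transition state. Among the bonds already in place, the calculation has C3-N6 with a bond order of 2.03 at the transition state, N9-C4 with a bond order of 1.70 and N2-N6 with a bond order of 1.44. Where does this point lie between the two ends? This is an early transition state, and along the path the bonds change in one stage.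

Back to the electrons: the optimised structure carries a net charge of 0.02 e on partner A at the transition state and a net charge of -0.02 e on partner B at the transition state.

On energies, the level is ωB97M-V/def2-TZVP//B3LYP-D3(BJ)/def2-SVP in the gas phase, the energies are given in electronic energy and a barrier is counted from the complex of the two partners, unless something else is named. The step has a barrier that comes to 12.9 kcal/mol in electronic energy above the complex of the two partners at ωB97M-V/def2-TZVP//B3LYP-D3(BJ)/def2-SVP in the gas phase. Next, the price of bending: the electronic distortion energy of partner A at B3LYP-D3(BJ)/def2-SVP in the gas phase, 14.3 kcal/mol, is larger than that of partner B, 3.3 kcal/mol. The 14.3 kcal/mol of electronic energy to distort partner A, the 3.3 kcal/mol of electronic energy to distort partner B and the electronic interaction energy of -15.6 kcal/mol between them add up to the barrier of 2.0 kcal/mol in electronic energy above the separated molecules at B3LYP-D3(BJ)/def2-SVP in the gas phase. The path ends with a -57.4 kcal/mol reaction energy in electronic energy between the minima at the two ends of the path at ωB97M-V/def2-TZVP//B3LYP-D3(BJ)/def2-SVP in the gas phase.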